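Two hydroxyl groups, a methyl group and an ester oxygen sit on one carbon in the reaction `O=[CH:5][O:1][C:2](O)(O)[CH3:7]>>O[C:2](O)=[O:1].O=[CH:5][CH3:7]`.

A carbon-carbon bond forms, a carbon-carbon bond breaks, a carbon-oxygen bond breaks and a carbon-oxygen single bond becomes a double bond: this step and the other members of its class, steps that start from one molecule, taken from two public data sets and computed anew, share this pattern of bonds. In the steps of one class the same bonds change and the same ones share an atom; the members have at most 10 non-hydrogen atoms.

The reactant is a formate ester, and no atom in it carries a formal charge as drawn. On its alcohol side stands C2, which bears the methyl carbon C7, the two hydroxyl groups and the ester oxygen O1. O1 links C2 to the formyl carbon C5, and C5 bears a hydrogen and a doubly bonded oxygen. C2 has no hydrogen on it, while C7 has three. One molecule goes in and two come out, carbonic acid and acetaldehyde. The methyl carbon C7 changes partners: C2-C7 breaks and the new bond C7-C5 forms. O1 gives up the formyl carbon: C5-O1 breaks, and C2-O1 rises to a double bond. At the saddle point C2, O1, C5 and C7 form a ring of four atoms. In the carbonic acid, C2 now bears three oxygens, with O1 as its doubly bonded one. In the acetaldehyde, C5 now bears the methyl carbon C7 beside its hydrogen and its oxygen.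

Gas phase, electronic energies, barriers from the minimum at the reactant end of the path; the geometries come from B3LYP-D3(BJ)/def2-SVP. At B3LYP-D3(BJ)/def2-SVP this step's barrier is 75.9 kcal/mol, at ωB97M-V/def2-TZVP 76.6 kcal/mol: a move by +0.7 kcal/mol. Over 107 steps of the class, computed alike, that change has a median of +3.0 kcal/mol; its middle eight tenths run from +0.7 kcal/mol to +5.0 kcal/mol: this step lies at the lower edge of that span. For a next step of this class computed alike, add the class's median to its barrier at B3LYP-D3(BJ)/def2-SVP and allow 2.3 kcal/mol either way for the barrier at ωB97M-V/def2-TZVP: it held in eight of ten or more of these steps. With nothing added this step's barriers at B3LYP-D3(BJ)/def2-SVP and at ωB97M-V/def2-TZVP lie 0.7 kcal/mol apart; the sum with the median, 78.9 kcal/mol, is 2.3 kcal/mol off, within the allowance; for this one step adding the median widens the miss. This step is itself among the 107 steps counted.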